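What could the forecaster see? The drawn reaction `CO[C@H]1[CH2:7][C@H:4]1[CH2:8][OH:9]>>COC1[CH:7]=[CH:4]1.[O:9]=[CH2:8].[H][H]`, the list of bonds that change, and the method to be used. It saw no energy, no length and no bond order from the calculation.

What do the structures say by themselves? The reactant `CO[C@H]1[CH2:7][C@H:4]1[CH2:8][OH:9]` is a three-membered carbon ring that bears a methoxy group on one ring carbon and a hydroxymethyl group on C4. The products are `COC1[CH:7]=[CH:4]1`, `[CH2:8]=[O:9]` and `[H][H]`. C7-H7 breaks, C4-C8 breaks and O9-H9 breaks, while H7-H9 forms. C7-C4 rises to a double bond and C8-O9 rises to a double bond. The reacting atoms H7, C7, C4, C8, O9 and H9 form a ring of six.

How high did the forecaster put the barrier? It reasoned that the products should lie high above the reactant, since a double bond would have to be placed inside the small ring. The forecaster thought that the new carbonyl group would help but would be outweighed by the sigma bonds given up. It also expected an added cost from pushing two hydrogens close while their old bonds would still be largely intact. The forecaster judged the methoxy group too remote to help the developing double bond.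

Where did it put the saddle point? The forecaster reasoned that so costly a step should have a late transition state. It expected H7-H9 to be close to its final length there, and it expected O9-H9 to be clearly stretched.

What does the geometry of the calculation look like? The reactant end of the path has O9-H9 at 0.97 Å at the reactant end of the path, and the product end has H7-H9 at 0.76 Å at the product end of the path. The saddle point shows H7-H9 at 0.86 Å and C7-H7 at 1.65 Å and C4-C8 at 2.27 Å and O9-H9 at 1.48 Å at the transition state.

How far have the bonds changed there? For what follows, charges are IAO charges and bond orders are Wiberg bond orders in the IAO basis, at B3LYP-D3(BJ)/def2-SVP. The calculation gives an H7-H9 bond order of 0.64 at the transition state and an O9-H9 bond order of 0.23. By this count, the four forming and breaking bonds have made 70% of their change in bond order on average. As for the shape of the path, the path runs in one stage.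

What does the climb cost? For the energies, the level is ωB97M-V/def2-TZVP//B3LYP-D3(BJ)/def2-SVP in the gas phase and the energies are given in electronic energy, unless something else is named; a barrier is counted from the minimum at the reactant end of the path. The calculation gives a 107.0 kcal/mol barrier in electronic energy above the minimum at the reactant end of the path at ωB97M-V/def2-TZVP//B3LYP-D3(BJ)/def2-SVP in the gas phase. The step itself comes with a reaction energy of 74.9 kcal/mol in electronic energy between the minima at the two ends of the path at ωB97M-V/def2-TZVP//B3LYP-D3(BJ)/def2-SVP in the gas phase.

What became of the guesses? On the height of the climb, the blind forecast of 78.0 kcal/mol for the barrier in electronic energy above the minimum at the reactant end of the path at ωB97M-V/def2-TZVP//B3LYP-D3(BJ)/def2-SVP in the gas phase came out 29.0 kcal/mol too low. On the place of the saddle point, the blind forecast that the transition state would be late holds: the saddle point is late. On the new bond between the two hydrogens, the blind forecast of 1.05 Å for H7-H9 at the transition state came out 0.19 Å too long. On the bond from oxygen to hydrogen, the forecast of 1.35 Å for O9-H9 came out 0.13 Å too short, which counts as a hit.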